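`c1cncc([S@@+:5]([CH2-:8])[CH2:1][CH3:3])c1`

Note to self: read the drawing first. S5 carries a formal plus charge and three groups: a pyridine ring, C8 with a formal minus charge, and an ethyl group, bound through C1, with C3 at its far end and H3 on C3. The step as drawn: `c1cncc([S@@+:5]([CH2-:8])[CH2:1][CH3:3])c1>>c1cncc([S:5][CH3:8])c1.[CH2:1]=[CH2:3]`. On the right S5 is neutral and keeps the pyridine ring and C8, which is now a methyl group holding the former H3, while C1 and C3 leave as ethylene. The step drawn here, read from left to right, is an alpha',beta elimination of a free sulfonium ylide over five centres, the ylide carbon taking the beta hydrogen, giving an alkene and a sulfide. Bond by bond: H3-C8 forms, H3-C3 breaks, C1-S5 breaks, and C3-C1 rises to a double bond.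

What would one expect from this? The forecaster reasoned that C8 would act as a strong internal base on H3. The forecaster expected sulfur to be an excellent leaving group once its positive charge was neutralized. The forecaster thought the pyridyl ring would stabilise the ylide somewhat. That should raise the barrier slightly. The forecaster reasoned that the main cost should be partly breaking an ordinary aliphatic H3-C3 bond in a cyclic geometry. For the whole step, the forecaster pictured the reactant as charge-separated and the products as two neutral closed-shell molecules. It concluded that relieving that separation should make the step downhill.

Now the climb itself. Energies are given in electronic energy at ωB97M-V/def2-TZVP//B3LYP-D3(BJ)/def2-SVP in the gas phase and a barrier is counted from the reactant at its lowest located minimum, unless something else is named. Bare electronic energy first: the saddle point sits at a barrier that comes to 20.8 kcal/mol in electronic energy above the reactant at its lowest located minimum at ωB97M-V/def2-TZVP//B3LYP-D3(BJ)/def2-SVP in the gas phase. The blind forecast of 24.0 kcal/mol for the barrier in electronic energy above the reactant at its lowest located minimum at ωB97M-V/def2-TZVP//B3LYP-D3(BJ)/def2-SVP in the gas phase lies 3.2 kcal/mol over the calculated value.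

Next on my ladder of energies comes a barrier that comes to 18.7 kcal/mol in electronic energy with zero-point energy above the reactant at its lowest located minimum at ωB97M-V/def2-TZVP//B3LYP-D3(BJ)/def2-SVP in the gas phase. Enthalpy brings a barrier that comes to 18.2 kcal/mol in enthalpy above the reactant at its lowest located minimum at ωB97M-V/def2-TZVP//B3LYP-D3(BJ)/def2-SVP in the gas phase. Free energy then has a barrier that comes to 19.3 kcal/mol in free energy (harmonic, 1 atm) above the reactant at its lowest located minimum at ωB97M-V/def2-TZVP//B3LYP-D3(BJ)/def2-SVP in the gas phase. The low-mode treatment gives a barrier that comes to 19.3 kcal/mol in free energy (low modes after Grimme, 1 atm) above the reactant at its lowest located minimum at ωB97M-V/def2-TZVP//B3LYP-D3(BJ)/def2-SVP in the gas phase.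

Worth writing down once: the standard state of a free energy for a dissolved species is the reference concentration at which every species is taken to stand when that free energy is quoted. Moving to that reference, the calculation has a barrier that comes to 19.3 kcal/mol in free energy (harmonic, 1 M) above the reactant at its lowest located minimum at ωB97M-V/def2-TZVP//B3LYP-D3(BJ)/def2-SVP in the gas phase. With both changes in place there is a barrier that comes to 19.3 kcal/mol in free energy (low modes after Grimme, 1 M) above the reactant at its lowest located minimum at ωB97M-V/def2-TZVP//B3LYP-D3(BJ)/def2-SVP in the gas phase.

Then the question of where the count begins. Up to here each barrier started from the lowest minimum of the reactant. A second starting point is the minimum where the path begins, which carries a barrier that comes to 19.9 kcal/mol in electronic energy above the minimum at the reactant end of the path at ωB97M-V/def2-TZVP//B3LYP-D3(BJ)/def2-SVP in the gas phase.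

Last, where the step leads. The path ends with a reaction energy that comes to -30.9 kcal/mol in electronic energy between the minima at the two ends of the path at ωB97M-V/def2-TZVP//B3LYP-D3(BJ)/def2-SVP in the gas phase. It also has a reaction energy that comes to -35.9 kcal/mol in electronic energy between the minima at the two ends of the path at B3LYP-D3(BJ)/def2-SVP in the gas phase. The step comes with a reaction energy that comes to -26.6 kcal/mol in electronic energy between the separate, relaxed molecules of the two sides at ωB97M-V/def2-TZVP//B3LYP-D3(BJ)/def2-SVP in the gas phase. The blind forecast of -33.0 kcal/mol for the reaction energy in electronic energy between the separate, relaxed molecules of the two sides at ωB97M-V/def2-TZVP//B3LYP-D3(BJ)/def2-SVP in the gas phase lies 6.4 kcal/mol under the calculated value.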